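Groups around the reacting atoms first, straight from the drawing: `C[C:2](=[CH2:6])[C:7](F)=[CH2:9].CC/[CH:4]=[N:1]/C>>CC[C@@H:4]1[CH2:6][C:2](C)=[C:7](F)[CH2:9][N:1]1C`. In the diene, C2 carries a methyl group and C7 carries a fluorine, and these two inner carbons stand between the methylene ends C6 and C9. C6 is the end attached to C2, and C9 is the end attached to C7. In the other partner, C4 carries an ethyl group and one hydrogen, N1 carries a methyl group, and a double bond joins C4 and N1.

The step drawn here, read from left to right, is a hetero-Diels-Alder reaction of a diene with a heterodienophile.

Bond by bond, as drawn: C6-C4 forms, C9-N1 forms, C4-N1 drops to a single bond, C6-C2 drops to a single bond, C7-C9 drops to a single bond, and C2-C7 rises to a double bond. The product is a six-membered ring of N1, C4, C6, C2, C7 and C9, with the methyl group and the fluorine on the two carbons of the ring double bond.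

The saddle point and the minima on both sides were optimised at B3LYP-D3(BJ)/def2-SVP, and every other level here is a single point on those structures. At the saddle point the reacting atoms form a ring of six atoms, and the geometry is the exo one, with ethyl as the reference group.

Open questions for later me: how high is this saddle point above the two separated molecules, what energy separates the two sides of the step, and how far apart do those numbers stand from level to level?

The level is B3LYP-D3(BJ)/def2-SVP in the gas phase, the energies are given in electronic energy and a barrier is counted from the separated molecules, unless something else is named. The step comes with a 20.7 kcal/mol barrier at B3LYP-D3(BJ)/def2-SVP in the gas phase, in electronic energy, above the separated molecules. Its two sides are separated by a reaction energy of -32.7 kcal/mol at B3LYP-D3(BJ)/def2-SVP in the gas phase, in electronic energy, between the separate, relaxed molecules of the two sides.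

Two single-point levels remain. One of them shares its basis set with the geometry's level; the other differs in functional and basis set alike.

Taking the shared basis set to begin with, the step has a 24.2 kcal/mol barrier at ωB97X-D/def2-SVP//B3LYP-D3(BJ)/def2-SVP in the gas phase, in electronic energy, above the separated molecules. Its two sides now stand apart by a reaction energy of -40.4 kcal/mol at ωB97X-D/def2-SVP//B3LYP-D3(BJ)/def2-SVP in the gas phase, in electronic energy, between the separate, relaxed molecules of the two sides. Set against B3LYP-D3(BJ)/def2-SVP, ωB97X-D/def2-SVP//B3LYP-D3(BJ)/def2-SVP raises the barrier, counted from the separated molecules, by 3.5 kcal/mol; both barriers are in electronic energy in the gas phase.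

On to the remaining level, where the step has a 22.0 kcal/mol barrier at PBE0-D3(BJ)/def2-TZVP//B3LYP-D3(BJ)/def2-SVP in the gas phase, in electronic energy, above the separated molecules. For the two sides, the calculation has a reaction energy of -35.3 kcal/mol at PBE0-D3(BJ)/def2-TZVP//B3LYP-D3(BJ)/def2-SVP in the gas phase, in electronic energy, between the separate, relaxed molecules of the two sides. Set against B3LYP-D3(BJ)/def2-SVP, PBE0-D3(BJ)/def2-TZVP//B3LYP-D3(BJ)/def2-SVP raises the barrier, counted from the separated molecules, by 1.3 kcal/mol; both barriers are in electronic energy in the gas phase.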